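`C[CH:2]=[CH2:9].N=[C:4]=[NH:7]>>[H]/N=[C:4]1/[NH:7][CH:2](C)[CH2:9]1`

Two bonds form between propene and the carbodiimide: C9-C4 and C2-N7. As drawn, the alkene double bond and one of the two cumulated carbon-nitrogen double bonds become single bonds. The product is a four-membered ring that holds one nitrogen, carries a methyl group on a ring carbon and keeps an imine nitrogen outside the ring.

For propene and the carbodiimide, the reactant end of the path is one complex in which the two partners lie side by side.

Reactant end of the path, transition state, product end: in that order, the Wiberg orders (IAO basis, at B3LYP-D3(BJ)/def2-SVP) of the bonds that change: C9-C4 0.00, 0.57, 0.96; C2-N7 0.00, 0.21, 0.98; C2-C9 1.95, 1.33, 0.98; N7-C4 1.95, 1.57, 1.15.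

C9-C4 joins the methylene end of propene to the central carbon of the carbodiimide, and C2-N7 joins the methyl-bearing alkene carbon to a terminal nitrogen. In the calculation, of the bonds that form or break, C9-C4, which forms, has come furthest at the transition state, 60% of its change in bond order, and C2-N7, which forms, least, 21%.

A synchronicity of 1 would mean that the bonds that form or break (C9-C4 and C2-N7) have all gone through the same share of their change in bond order at the transition state; it is 0.52, and the bonds that only change their order are not counted in it.

The IAO charges on the labelled atoms, at B3LYP-D3(BJ)/def2-SVP, in e, again at the reactant end of the path, the transition state and the product end: C9 -0.31, -0.32, -0.30; C2 -0.10, 0.06, 0.03; N7 -0.47, -0.56, -0.35; C4 0.34, 0.31, 0.27.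

C2 is the inner carbon of propene, placed between the methyl group and C9, and in the ring it sits next to N7. According to the computed charges, the largest shift toward positive charge among the labelled atoms on the way to the transition state is C2's: 0.16 e.

Reactant end of the path, transition state, product end: in that order, the sum of the Wiberg orders of the changing bonds that end at one atom: C2 (C2-N7 and C2-C9): 1.95, 1.54, 1.96, the transition state's the lowest of the three.

The reacting atoms C9, C4, N7 and C2 make up a ring of four atoms at the transition state, and for the passage through it the calculation gives a barrier of 43.1 kcal/mol in electronic energy above the separated molecules at ωB97M-V/def2-TZVP//B3LYP-D3(BJ)/def2-SVP in the gas phase.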